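Let us begin with what the forecaster has in front of it: the structures, the bonds that change, the level, the medium and the question. It has no number from the calculation, neither an energy nor a distance. We put on the board what it saw, and we write the step as `C[c:7]1[cH:3][cH:1]oc(=O)[cH:8]1.C[C:6]#[C:9]C>>C[C:7]1=[CH:3][C@@H:1]2OC(=O)[C@H:8]1[C:6](C)=[C:9]2C`.

As drawn, from left to right, this step is a Diels-Alder reaction of a 2-pyrone with an alkyne.

Partner A is `C[c:7]1[cH:3][cH:1]oc(=O)[cH:8]1`, which bears C1, C3, C7 and C8, and partner B is `C[C:6]#[C:9]C`, which bears C6 and C9.

Let us read the drawing slowly. Partner A is a six-membered ring with one ring oxygen and a carbonyl carbon beside it. Its remaining ring carbons run C8, C7, C3, C1, with a methyl group on C7. C1 is bonded to the ring oxygen, and C8 to the carbonyl carbon. Partner B is a triple bond from C6 to C9, with one methyl group on each carbon. Two bonds form, C8-C6 and C1-C9, and the product is bicyclic, with the ester group as a bridge between C1 and C8. In the drawn product C7-C3 rises to a double bond, while C8-C7 and C3-C1 drop to single bonds and C6-C9 drops from a triple to a double bond.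

Now the forecaster's reasoning, starting from this drawing. The forecaster reasoned that the ring of partner A would have to give up some delocalised stabilisation on the way up. The forecaster judged that the two methyl groups of partner B would neither withdraw electrons nor polarise the triple bond. The forecaster concluded that the partners would be poorly matched, and it expected a barrier above that of an ordinary activated pair.

The forecaster argued that any asymmetry would have to come from the ring because partner B was symmetric. It thought that C1 would be the more strongly involved terminus next to the ring oxygen. It reasoned that the methyl group on C7 would get in the way a little at C8. The forecaster therefore expected C1-C9 to be slightly shorter than C8-C6 at the saddle point. It assumed that the alkyne carbons would stay close to linear for a long stretch of the path, and it expected both partial bonds to be somewhat long. The forecaster thought the step would not release very much energy, and it expected the saddle point to sit midway along the path, neither early nor clearly late.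

Now we turn to the calculation, and to the geometry of the saddle point. The structure carries a single imaginary frequency of 478i cm-1, and along the path the bonds change in one stage.

Look at the alkyne carbon that meets C8. The optimised structure has C8-C6 at 2.32 Å at the transition state. The forecast of 2.32 Å for C8-C6 came out exactly right, which counts as a hit.

Now the alkyne carbon that meets C1, where the saddle point shows C1-C9 at 2.15 Å. The forecast of 2.20 Å for C1-C9 came out 0.05 Å too long, which counts as a hit.

For scale, the minimum on the other side has C8-C6 at 1.54 Å at the product end of the path and C1-C9 at 1.53 Å.

We need a yardstick for bonding now: by bond order is meant the Wiberg bond order in the IAO basis, by charge the IAO charge, at B3LYP-D3(BJ)/def2-SVP. With that yardstick, the saddle point has C8-C6 with a bond order of 0.29 at the transition state and C1-C9 with a bond order of 0.37. Around the ring of partner A the calculation has C7-C3 with a bond order of 1.42, C8-C7 with a bond order of 1.38 and C3-C1 with a bond order of 1.36. In partner B we read C6-C9 with a bond order of 2.37.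

Let us turn those bond orders into progress along the path. C8-C6 has covered 30% of the way to its product bond order, and C1-C9 has covered 38% of the way to its product bond order. On average the two forming bonds stand at 34% of their change in bond order. The calculation assigns the pair a synchronicity of 0.88 at the transition state.

Where on the path does that put the saddle point? The blind forecast that the transition state would be central does not hold: the saddle point is early.

We also sketch the frontier orbitals of the two partners. The calculation sets the HOMO of partner B at -6.8 eV at B3LYP-D3(BJ)/def2-SVP beside the LUMO of partner A at -1.7 eV at B3LYP-D3(BJ)/def2-SVP. The gap from the HOMO of partner B to the LUMO of partner A at B3LYP-D3(BJ)/def2-SVP, 5.1 eV, is smaller than the gap from the HOMO of partner A to the LUMO of partner B at B3LYP-D3(BJ)/def2-SVP, 8.1 eV.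

On charge, partner B has given up 0.04 e of charge at the transition state, and partner A has taken up 0.04 e of charge at the transition state.

That leaves the energies, and we fix the convention on the board. Barriers are counted from the complex of the two partners; unless something else is named they are given in free energy (harmonic, 1 atm), in the gas phase, at ωB97M-V/def2-TZVP//B3LYP-D3(BJ)/def2-SVP. The step as a whole comes with a -24.0 kcal/mol reaction energy in free energy (harmonic, 1 atm) between the minima at the two ends of the path at ωB97M-V/def2-TZVP//B3LYP-D3(BJ)/def2-SVP in the gas phase. At this level, the step releases more energy than the forecaster expected.

We come to the climb itself. Keeping the structures of the saddle point and of the minima on both sides as B3LYP-D3(BJ)/def2-SVP gave them, the barrier in free energy (harmonic, 1 atm) above the complex of the two partners in the gas phase is 31.9 kcal/mol at B3LYP-D3(BJ)/def2-SVP, 34.6 kcal/mol at B3LYP/6-31G(d), 33.6 kcal/mol at B3LYP-D3(BJ)/def2-TZVP, 37.0 kcal/mol at ωB97X-D/def2-TZVP and 34.4 kcal/mol at ωB97M-V/def2-TZVP.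

The blind forecast of 32.0 kcal/mol for the barrier in free energy (harmonic, 1 atm) above the complex of the two partners at ωB97M-V/def2-TZVP//B3LYP-D3(BJ)/def2-SVP in the gas phase came out 2.4 kcal/mol too low.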